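Bonds to make and break, read off the drawing `[CH2:5]=[O+:9][O-:8].COC(=O)[C:6](F)=[CH2:3]>>COC(=O)[C@@:6]1(F)[CH2:5][O:9][O:8][CH2:3]1`: C5-C6 and O8-C3 are new on the product side, and no atom leaves its partner. As drawn, from left to right, this step is a 1,3-dipolar cycloaddition of a carbonyl oxide to an alkene. The left side holds two molecules. The carbonyl oxide `[CH2:5]=[O+:9][O-:8]` is a three-atom chain: C5 is a methylene carbon double-bonded to O9, which carries the formal positive charge, and O9 is single-bonded to O8, which carries the formal negative charge. The alkene `COC(=O)[C:6](F)=[CH2:3]` has C6 double-bonded to C3. C3 is a methylene end with two hydrogens. C6 carries a fluorine and the ester group, a methoxycarbonyl joined through its carbonyl carbon. C5-O9 drops to a single bond, and C6-C3 drops to a single bond. The right side is one molecule, `COC(=O)[C@@:6]1(F)[CH2:5][O:9][O:8][CH2:3]1`, with no formal charges. Its ring has five atoms, C6, C5, O9, O8 and C3, and the two oxygens are neighbours in it. Each of C5 and C3 is a ring methylene, C5 bonded to O9 and C3 bonded to O8. The two levels differ in how the energy is computed, not in the structures: the geometries are those of B3LYP-D3(BJ)/def2-SVP; each reaction energy is taken between the separate, relaxed molecules of the two sides; electronic energies in the gas phase are used throughout. For this step the calculation gives a reaction energy of -59.6 kcal/mol at B3LYP/def2-SVP and of -64.0 kcal/mol at B3LYP-D3(BJ)/def2-SVP, a shift of -4.4 kcal/mol. In this class, with 241 steps counted, the median shift is -5.2 kcal/mol, with eight of ten between -6.5 kcal/mol and -4.5 kcal/mol; among those counted, this step lies over that span. Given a further step of the class, its reaction energy at B3LYP/def2-SVP less 5.2 kcal/mol stands for the one at B3LYP-D3(BJ)/def2-SVP, usually to within 1.3 kcal/mol, as far as that span reaches from the median; it is the shift's spread that the margin measures: how near either level comes to the true value is another matter. Worked on this step, -59.6 kcal/mol less 5.2 kcal/mol makes -64.8 kcal/mol; the calculation at B3LYP-D3(BJ)/def2-SVP has -64.0 kcal/mol, a gap of 0.8 kcal/mol, inside the margin; since the margin is the span's longer side, a step beyond the end nearer the median can still lie inside it.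

How often such an estimate holds was counted on some computed cases of the class; for further cases it may hold less often.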